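Which bonds change in the step `OC[c:8]1c[c:5]([O:1][CH2:6][CH:2]=[CH2:3])[cH:7][cH:12][cH:9]1>>OC[C:8]1=C[C:5](=[O:1])[C@H:7]([CH2:3][CH:2]=[CH2:6])[CH:12]=[CH:9]1`, and how high is its barrier?

The reactant is an allyl aryl ether. O1 stands on the ring carbon C5 and carries the allyl chain: C6 is the methylene joined to O1, C2 the inner alkene carbon and C3 the terminal methylene. C5 has two ring neighbours: C7, which bears a hydrogen, and an unlabelled carbon that also bears a hydrogen. That unlabelled carbon is joined to C8, which carries the hydroxymethyl group. The remaining ring atoms, C9 and C12, each with its hydrogen, link C8 to C7. These six carbons make up the benzene ring.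

In the product, C3 is bound to C7, C6 is the terminal methylene of the alkene, and O1 is a carbonyl oxygen on C5. The allyl chain is thus attached by the end opposite to the one it had in the reactant. C7 bears its hydrogen and the allyl chain, so it is a tetrahedral ring carbon and a stereocentre, and the ring is a cyclohexadienone.

One bond forms and one breaks: C7-C3 forms and O1-C6 breaks. The other changes are changes of bond order in the same step. C5-O1 rises to a double bond, and C6-C2 rises to a double bond. C2-C3 drops to a single bond, and C7-C5 drops to a single bond. Around the ring, C7-C12 drops to a single bond, C12-C9 rises to a double bond and C9-C8 drops to a single bond. The hydroxymethyl group on C8 and the hydrogen on C7 keep their bonds.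

At the saddle point, C7, C5, O1, C6, C2 and C3 form a ring of six atoms in a chair shape, and the changing bonds C7-C12, C12-C9 and C9-C8 lie outside that ring.

Each number in a solvent rests on single points at the gas-phase geometries, in electronic energy at B3LYP-D3(BJ)/def2-SVP, and is set against the gas phase; the barrier is counted from the minimum at the reactant end of the path; up to 0.5 kcal/mol counts as about the same. This rearrangement has, in the calculation, a barrier of 34.3 kcal/mol in the gas phase. With the conductor-like model, acetonitrile lowers the barrier by 2.0 kcal/mol; toluene lowers it by 1.1 kcal/mol. With SMD, acetonitrile lowers the barrier by 1.5 kcal/mol; toluene lowers it by 0.8 kcal/mol. For each solvent the two continuum models, the conductor-like one and SMD, give barriers within 0.5 kcal/mol of each other. Charges are IAO charges. The labelled atoms are the oxygen O1, the allyl carbons C6, C2 and C3, and the ring carbons C5, C7, C12, C9 and C8, and the bonds that change at them are C7-C3, O1-C6, C5-O1, C6-C2, C7-C5, C2-C3, C7-C12, C12-C9 and C9-C8. Signs aside, the labelled atoms bear 0.21 e more charge at the transition state than at the reactant end of the path. Of every 100 steps computed alike whose labelled atoms bear over 0.10 e more charge, signs aside, at the transition state, acetonitrile in the conductor-like model lowers the barrier in 73, leaves it about the same in 20 and raises it in 7: this step is one of the 73 with the lower barrier; in SMD acetonitrile lowers this step's barrier.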